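`C[c:1]1[n:7][n:10][cH:11][n:8][n:2]1.CC[C:6]#[C:4]C>>CC[C:6]1=[C:4](C)[C@H:11]2[N:10]=[N:7][C@:1]1(C)[N:2]=[N:8]2`

`C[c:1]1[n:7][n:10][cH:11][n:8][n:2]1.C[C:4]#[C:6]C(F)(F)F>>C[C@:1]12[N:7]=[N:10][C@H:11]([N:8]=[N:2]1)[C:4](C)=[C:6]2C(F)(F)F`

The pair shown is made of two reactions of a single class: each time, from left to right as drawn, a Diels-Alder reaction of an azine with an alkyne.

Single change between the two structures: the group on C6 is ethyl in the ethyl member and trifluoromethyl in the trifluoromethyl member. Note for later: that group stands directly on an atom whose bonds change, C6, on the left-hand side and the right-hand side alike. Left-hand side of each member: two molecules. One is a six-membered ring running C1, N7, N10, C11, N8, N2, with a methyl group on C1 and a hydrogen on C11. The other is an alkyne, C6 triple-bonded to C4, with a methyl group on C4 and the varied group on C6. Right-hand side of each member: one molecule, a bicycle with C1 and C11 as bridgeheads, joined by three two-atom bridges: N7 and N10, N2 and N8, C6 and C4. Two bonds form, C1-C6 and C11-C4. None is gone. C6-C4 drops to a double bond. C1-N2, C1-N7, N8-C11 and N10-C11 each drop to a single bond. N2-N8 and N7-N10 each rise to a double bond.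

The four reaction energies are computed at B3LYP-D3(BJ)/def2-SVP for the gas phase; a reaction energy is, for both members, the difference between the separate, relaxed molecules of the two sides, left-hand side subtracted from right-hand side; reaction energies are ranked with their signs, the more negative being the lower, and not ranked at 1.0 kcal/mol or less apart; neither kind of energy has structures of its own: structures and harmonic frequencies are those of B3LYP-D3(BJ)/def2-SVP; in the zero-point-corrected energy each molecule's electronic energy is raised by the zero-point energy of its harmonic vibrations.

For the reaction energy in electronic energy the calculation returns -37.1 kcal/mol for the ethyl member and -41.1 kcal/mol for the trifluoromethyl member, so that the trifluoromethyl member lies 4.0 kcal/mol lower.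

The reaction energies in the zero-point-corrected energy are -33.5 kcal/mol (the ethyl member) and -37.7 kcal/mol (the trifluoromethyl member); the trifluoromethyl member's reaction energy is the lower of the two, by 4.2 kcal/mol.

On paper, the trifluoromethyl member's reaction forwards and the ethyl member's backwards add up to an exchange, whose energy is the trifluoromethyl member's reaction energy less the ethyl member's.

Between electronic energy and the zero-point-corrected energy the shifts in reaction energy are +3.6 kcal/mol for the ethyl member, +3.4 kcal/mol for the trifluoromethyl member; with its sign, the difference is -4.0 kcal/mol before and -4.2 kcal/mol after the change, 0.2 kcal/mol apart.

For this class the count runs over 100 pairs, which draw on 84 reactions: the median sizes are 3.5 kcal/mol for the shift of a reaction energy and 0.3 kcal/mol for the change of a difference; in eight pairs out of ten the change stays at 0.5 kcal/mol or less; of 82 pairs with a lower member in electronic energy, that member is still the lower in the zero-point-corrected energy in 75, the other one in none, and the call is too close in 7; this pair is one of the pairs counted for the class.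

Looking ahead to the next pair of this class, the difference in electronic energy serves as the estimate in the zero-point-corrected energy, to within 0.5 kcal/mol eight times out of ten; the ranking is kept in 75 of 82 ranked pairs; for a single reaction energy the median shift is 3.5 kcal/mol: at least twice a difference's 0.3 kcal/mol; whether the harmonic treatment is right in itself, these counts do not say.

For this pair the rule is off by 0.2 kcal/mol, a miss within the 0.5 kcal/mol that covers eight pairs in ten; in electronic energy as in the zero-point-corrected energy, the lower reaction energy belongs to the trifluoromethyl member.

How often such an estimate holds was counted on some computed cases of the class; for further cases it may hold less often.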